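The bonds that have to be made and broken are read from the reaction as drawn: `COC(=O)C[C@@:1]1([Cl:5])[N:9]=[N:2]1>>COC(=O)C[C:1][Cl:5].[N:9]#[N:2]`. No bond forms between atoms that are unbonded in the reactant; two bonds break, C1-N9 and C1-N2. Each of the two joins C1 to a nitrogen atom.

As drawn, from left to right, this step is a loss of dinitrogen from a diazirine to a carbene.

What is the reactant? The molecule on the left, `COC(=O)C[C:1]1([Cl:5])[N:9]=[N:2]1`, contains a three-membered ring of C1, N9 and N2. C1 is the one carbon atom of that ring. N9 and N2 are its two nitrogen atoms, joined to each other by a bond drawn double, and neither of them carries a substituent.

What does C1 bear outside the ring? It has two further neighbours: the chlorine atom Cl5 and a methylene carbon. With the two ring nitrogens, that makes four neighbours on C1, and none of them is a hydrogen atom.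

What stands next along the chain? The methylene carbon is joined to the carbonyl carbon of a methyl ester group. The ester group therefore stands one carbon away from C1, and the methylene group lies between them. No atom of the ester group is a reacting atom, and the bond from C1 to the methylene carbon is the same on both sides of the arrow.

What becomes of the two nitrogen atoms? They depart as one molecule, `[N:9]#[N:2]`. N9-N2, drawn double in the ring, is drawn triple in that molecule.

And what remains on the carbon side? The other product is `COC(=O)C[C:1][Cl:5]`. There C1 has two neighbours, Cl5 and the methylene carbon. C1-Cl5 is drawn as a single bond on both sides of the arrow. The methylene group and the methyl ester group stand in the product as they stand in the reactant.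

One molecule on the left has thus become two on the right, and C1 has gone from four neighbours to two.

Energies are electronic, at B3LYP-D3(BJ)/def2-SVP in the gas phase, counted from the minimum at the reactant end of the path; how far a bond has come means the share made of its change in Wiberg bond order between the path's two ends. 35.0 kcal/mol up to the saddle point, +12.0 kcal/mol from end to end of the path. The saddle point in numbers: C1-N9 1.76 Å (bond order 0.63) and C1-N2 2.07 Å (bond order 0.50).

41%: so far, on the mean, the two breaking bonds have come at the saddle point; over 58 steps of the class, computed alike, the median is 39%, and the middle eight tenths run from 31% to 42%: this step lies at the upper edge of that span, within a point of its end. These steps split at their median reaction energy, +3.0 kcal/mol: the half with the lower reaction energies has its saddle points at a median of 35%, the other half at 41%: in this class the bonds have come less far at the saddle points of the steps with the lower reaction energies; this step is of the half with the higher reaction energies. Its class beside two others computed alike, in the order of their median reaction energies; each gives that median and the median of how far the bonds have come at the saddle points: 68 steps of the kind a 1,3-dipolar cycloaddition of a nitrile oxide to a thiocarbonyl group: -35.1 kcal/mol, 23%; 31 steps of the kind a haloboration of an alkyne, boron and the halogen adding to one side over four centres: -13.0 kcal/mol, 41%; this step's own class, 58 steps: +3.0 kcal/mol, 39%. A next step of this step's class has 8 points to allow for around the class's median: eight of ten or more of its steps keep within that; less far the lower that next step's reaction energy. At the more reliable ωB97M-V/def2-TZVP the median reaction energy for this step's class would be about -2 kcal/mol in place of +3.0 kcal/mol, so over half of the steps counted for it are downhill, not uphill. At ωB97M-V/def2-TZVP the median reaction energy for the 1,3-dipolar cycloaddition of a nitrile oxide to a thiocarbonyl group would be about -45 kcal/mol in place of -35.1 kcal/mol.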